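Take the step as drawn: `O=C/[C:2](=[CH:8]\COC[CH:7]=[CH2:3])[CH:9]=[CH2:5]>>O=C[C:2]1=[CH:9][CH2:5][CH2:3][C@H:7]2COC[C@@H:8]21`. C2 carries the aldehyde group and stands between C8 and C9. C9 ends in the terminal methylene C5. C8 bears a methylene that leads through the ether oxygen and a second methylene to C7, and C7 ends in the terminal methylene C3.

The step drawn here, read from left to right, is an intramolecular Diels-Alder reaction.

Which bonds change? C8-C7 and C5-C3 form as new bonds. Meanwhile C8-C2, C9-C5 and C7-C3 each drop to a single bond, and C2-C9 rises to a double bond. The product has a six-membered carbon ring fused to a five-membered ring that holds the oxygen, and the aldehyde group stays in place.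

What should the structures lead one to expect? The forecaster reasoned that the aldehyde group lowers the orbitals of the unit from C8 to C5. The forecaster expected this to be the wrong direction for the unactivated vinyl group. It reasoned that the electronic matching would be poor and that the barrier should exceed that of a well-matched pair. Counting from the most stable extended reactant should add a conformational cost as well. The forecaster expected the reaction to release energy because two pi bonds become two sigma bonds. It thought that the new fused rings and some lost conjugation would offset part of that gain.

How high is the barrier? Unless the sentence names something else, read every energy as electronic energy at ωB97M-V/def2-TZVP on geometries from B3LYP-D3(BJ)/def2-SVP in the gas phase and every barrier as measured from the reactant at its lowest located minimum. The calculation finds a barrier that comes to 22.1 kcal/mol above the reactant at its lowest located minimum, in electronic energy at ωB97M-V/def2-TZVP//B3LYP-D3(BJ)/def2-SVP in the gas phase. The blind forecast of 27.0 kcal/mol for the barrier in electronic energy above the reactant at its lowest located minimum at ωB97M-V/def2-TZVP//B3LYP-D3(BJ)/def2-SVP in the gas phase proved 4.9 kcal/mol too high.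

What happens when the kind of energy changes? Zero-point energy is the vibrational energy that a molecule keeps even at absolute zero. With that term included, the saddle point has a barrier that comes to 23.1 kcal/mol above the reactant at its lowest located minimum, in electronic energy with zero-point energy at ωB97M-V/def2-TZVP//B3LYP-D3(BJ)/def2-SVP in the gas phase. Enthalpy brings a barrier that comes to 21.8 kcal/mol above the reactant at its lowest located minimum, in enthalpy at ωB97M-V/def2-TZVP//B3LYP-D3(BJ)/def2-SVP in the gas phase. Harmonic free energy gives a barrier that comes to 26.0 kcal/mol above the reactant at its lowest located minimum, in free energy (harmonic, 1 atm) at ωB97M-V/def2-TZVP//B3LYP-D3(BJ)/def2-SVP in the gas phase. The treatment of the low modes leads to a barrier that comes to 24.9 kcal/mol above the reactant at its lowest located minimum, in free energy (low modes after Grimme, 1 atm) at ωB97M-V/def2-TZVP//B3LYP-D3(BJ)/def2-SVP in the gas phase. The other standard state gives the harmonic treatment a barrier that comes to 26.0 kcal/mol above the reactant at its lowest located minimum, in free energy (harmonic, 1 M) at ωB97M-V/def2-TZVP//B3LYP-D3(BJ)/def2-SVP in the gas phase. With the low modes treated, that standard state has a barrier that comes to 24.9 kcal/mol above the reactant at its lowest located minimum, in free energy (low modes after Grimme, 1 M) at ωB97M-V/def2-TZVP//B3LYP-D3(BJ)/def2-SVP in the gas phase.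

From where is the count made? All of these barriers start at the reactant at its lowest located minimum. The minimum at the reactant end of the path is a starting point of its own, and from there the calculation has a barrier that comes to 19.5 kcal/mol above the minimum at the reactant end of the path, in electronic energy at ωB97M-V/def2-TZVP//B3LYP-D3(BJ)/def2-SVP in the gas phase.

Where does the step lead? The step has a -43.3 kcal/mol reaction energy between the reactant and the product, each at its lowest located minimum, in electronic energy at ωB97M-V/def2-TZVP//B3LYP-D3(BJ)/def2-SVP in the gas phase. The blind forecast of -36.0 kcal/mol for the reaction energy in electronic energy between the reactant and the product, each at its lowest located minimum at ωB97M-V/def2-TZVP//B3LYP-D3(BJ)/def2-SVP in the gas phase proved 7.3 kcal/mol too high. The path has a -45.8 kcal/mol reaction energy between the minima at the two ends of the path, in electronic energy at ωB97M-V/def2-TZVP//B3LYP-D3(BJ)/def2-SVP in the gas phase. It also has a -43.0 kcal/mol reaction energy between the minima at the two ends of the path, in electronic energy at B3LYP-D3(BJ)/def2-SVP in the gas phase.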